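`CO[C:7]1=[CH:5][C:8](C)(C)[S:2][CH:4]=[CH:6]1>>CO/[C:7]([CH:5]=[C:8](C)C)=[CH:6]/[CH:4]=[S:2]`

`C[C:8]1(C)[CH:5]=[C:7](c2ccc(Br)cc2)[CH:6]=[CH:4][S:2]1>>C[C:8](C)=[CH:5]/[C:7](c1ccc(Br)cc1)=[CH:6]\[CH:4]=[S:2]`

The two reactions shown share their class: either one, taken from left to right as drawn, is a six-electron ring opening of a 2H-thiopyran, in which the bond from sulfur to the saturated ring carbon breaks, to an open-chain thiocarbonyl compound with a cis middle double bond.

What stays the same in both reactions: the left-hand side is a six-membered ring, running S2, C8, C5, C7, C6, C4 and back to S2, with two methyl groups on C8 and sulfur bonded to C8 and C4. The right-hand side is an open chain of the same six atoms, with C8 at one end and S2 at the other, and sulfur is now a thiocarbonyl sulfur. Bond changes, told once for the methoxy member and the 4-bromophenyl member alike: S2-C8 breaks, so the ring is gone. C8-C5 rises to a double bond, C7-C6 rises to a double bond, and S2-C4 rises to a double bond. C5-C7 drops to a single bond, and C6-C4 drops to a single bond.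

The one changed group sits on C7. The methoxy member has a methoxy group there, attached through its oxygen. The 4-bromophenyl member has a 4-bromophenyl group there, attached through a ring carbon, with bromine on the ring carbon opposite. Note for later: C5-C7 and C7-C6 meet at C7, and the group sits directly on that atom on both sides. It is on neither end of the broken bond: C5 lies between C7 and C8, and C6 and C4 lie between C7 and S2.

The same structures, optimised at B3LYP-D3(BJ)/def2-SVP, are used for both kinds of energy, and the harmonic frequencies come from that level; both reaction energies are defined alike: the difference between the reactant and the product, each at its lowest located minimum, with the left-hand side subtracted; which member has the lower, that is the more negative, reaction energy is said only for differences above 1.0 kcal/mol; the reaction energies compared come from the single level B3LYP-D3(BJ)/def2-SVP, for the gas phase; free energy is meant at 298.15 K, with each molecule as an ideal gas at 1 atm. In electronic energy, 10.0 kcal/mol is computed as the reaction energy of the methoxy member, 14.5 kcal/mol as that of the 4-bromophenyl member; the two differ by 4.5 kcal/mol, with the methoxy member the lower. For the reaction energy in free energy the calculation returns 7.7 kcal/mol for the methoxy member and 11.7 kcal/mol for the 4-bromophenyl member, so that the methoxy member lies 4.0 kcal/mol lower. On paper, the 4-bromophenyl member's reaction forwards and the methoxy member's backwards add up to an exchange, whose energy is the 4-bromophenyl member's reaction energy less the methoxy member's. The step from electronic energy to free energy changes the reaction energy of the methoxy member by -2.3 kcal/mol and that of the 4-bromophenyl member by -2.8 kcal/mol; the difference between the two changes by 0.5 kcal/mol, from +4.5 kcal/mol to +4.0 kcal/mol. In this class, where 222 pairs of 205 reactions are counted, 0.3 kcal/mol is the median size of a difference's change, 2.8 kcal/mol that of a reaction energy's shift; in eight pairs out of ten the change is 0.6 kcal/mol or less; of 181 pairs with a lower member in electronic energy, that member is still the lower in free energy in 171, the other one in none, and the call is too close in 10; this pair is part of that count. For one more pair from the class, the difference in electronic energy serves as the estimate in free energy, to within 0.6 kcal/mol eight times out of ten; of the 181 ranked pairs the ranking survives in 171; for a single reaction energy the median shift is 2.8 kcal/mol, two times the difference's 0.3 kcal/mol or more; whether the harmonic treatment is right in itself, these counts do not say. The rule, applied to this pair, misses by 0.5 kcal/mol, within the 0.6 kcal/mol allowed; and the methoxy member keeps the lower reaction energy from electronic energy to free energy.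

How often such an estimate holds was counted on some computed cases of the class; for further cases it may hold less often.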